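`C/[N+:6]([O-:2])=[CH:9]/c1ccccc1Cl.C[C:8]#[CH:7]`

Five atoms make up the ring in which the bonds change at the saddle point: C9, N6, O2, C8 and C7. Which molecules bring them? You can read that off the reaction as drawn: `C/[N+:6]([O-:2])=[CH:9]/c1ccccc1Cl.C[C:8]#[CH:7]>>C[N:6]1[O:2][C:8](C)=[CH:7][C@H:9]1c1ccccc1Cl`. As drawn, from left to right, this step is a 1,3-dipolar cycloaddition of a nitrone to an alkyne.

Start with the nitrone, `C/[N+:6]([O-:2])=[CH:9]/c1ccccc1Cl`, which brings three of the five atoms. N6 bears a methyl group and a formal positive charge. O2, bonded to N6, bears the formal negative charge. C9 is doubly bonded to N6 and carries one hydrogen and a phenyl ring. Where is the chlorine? It sits on the ring carbon next to the one attached to C9. The alkyne, `C[C:8]#[CH:7]`, is propyne, and it brings the other two atoms. C7 is the terminal carbon with its one hydrogen, C8 carries the methyl group, and a triple bond joins them.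

Which atoms meet? Look at the two ends of each partner. C9-C7 forms, joining the carbon of the nitrone to the hydrogen-bearing end of the alkyne. O2-C8 is a new bond as well, joining the oxygen to the methyl-bearing end. What becomes of the multiple bonds? C9-N6 drops to a single bond, and C7-C8 drops to a double bond. N6-O2 is drawn as a single bond on both sides of the arrow, and no bond breaks as drawn.

The product, `C[N:6]1[O:2][C:8](C)=[CH:7][C@H:9]1c1ccccc1Cl`, is one neutral molecule, with a ring closed by those two new bonds and no formal charges left. Its ring holds the double bond between C7 and C8, and C9 is now a stereocentre, drawn as a single enantiomer.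

B3LYP-D3(BJ)/def2-SVP, gas phase, for energies, geometries and harmonic frequencies alike; in this class two molecules meet at the saddle point, and both barriers count from the separated molecules. Zero-point energy is what a molecule's vibrations keep at absolute zero; a barrier takes in its change from starting point to saddle point. This reaction's barrier: 10.7 kcal/mol in electronic energy, 11.7 kcal/mol with zero-point energy; the correction is +1.0 kcal/mol. 203 reactions of the class are counted: their median correction is +1.1 kcal/mol, and four of five run from +0.8 kcal/mol to +1.4 kcal/mol. A margin of 0.3 kcal/mol around the electronic barrier plus 1.1 kcal/mol took in at least four in five of these reactions: keep it for a further reaction. 10.7 kcal/mol plus 1.1 kcal/mol makes 11.8 kcal/mol; computed: 11.7 kcal/mol; the gap, 0.1 kcal/mol, lies inside the margin.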